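Here is the problem as it is set. You are given the step `C[C@@H:5]([C@:6]1(C)O[C:9]1=O)[NH:8]C>>C/[CH:5]=[C:6](\C)O[C:9](=O)[NH:8]C`, in which one molecule rearranges into one molecule. On the convention: energies are given in electronic energy at B3LYP-D3/TZVP in the gas phase, unless something else is named, and a barrier is counted from the reactant as the data set optimised it on its own. The energies are the RGD1 data set's own, at B3LYP-D3/TZVP; the set assigned the saddle point to this reaction with a trained classifier and reports no path followed from it at a DFT level; bond orders and charges are ours, at B3LYP-D3(BJ)/def2-SVP on the data set's geometries. The data set lists this step in the opposite direction: the side told here as the reactant is the one that it lists as the product, and the barrier told here is counted from the data set's own energies of the saddle point and of that side. What is the barrier of this step, and what is its reaction energy?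

Now the solution, and you begin with the drawn structures. What do you see in the reactant `C[NH:8][C@@H:5](C)[C@:6]1(C)O[C:9]1=O`? A ring of three atoms: C6, an oxygen and the carbonyl carbon C9. C6 also carries a methyl group and the neighbouring carbon C5. C5 bears a hydrogen, a methyl group and the methylamino nitrogen N8. What do you see in the product `C/[CH:5]=[C:6](\C)O[C:9](=O)[NH:8]C`? The small ring is gone. The oxygen stays on C6 and on C9, C9 is bonded to N8, and C5 and C6 share a double bond.

Which bonds must change, then? C9-C6 breaks. N8-C5 breaks. C9-N8 forms. C6-C5 rises to a double bond. Count the atoms involved and you find four, C5, C6, C9 and N8, so the reacting atoms make a ring of four atoms at the transition state.

How high would you put the barrier with no computer at hand? A forecaster who saw only the structures reasoned that the small lactone ring should make its carbon-carbon bond cheap to break. It reasoned that the nitrogen lone pair could begin bonding to the carbonyl carbon early. The forecaster argued that the nitrogen would have to leave C5 in the same event with no base to help, and that a four-centre arrangement would be tight and poorly aligned. The forecaster concluded that the barrier should stay high all the same. It thought that the methyl groups would help the developing double bond somewhat.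

For this case the calculation gives a 47.4 kcal/mol barrier in electronic energy at B3LYP-D3/TZVP in the gas phase (above the reactant as the data set optimised it on its own). On the barrier: the blind forecast of 46.0 kcal/mol for the barrier in electronic energy at B3LYP-D3/TZVP in the gas phase (above the reactant as the data set optimised it on its own) came out 1.4 kcal/mol too low, which counts as a hit.

What about the other side of the hill? The calculation gives a -31.6 kcal/mol reaction energy in electronic energy at B3LYP-D3/TZVP in the gas phase (between the molecules of the two sides, each as the data set optimised it on its own). For the way back it gives a reverse barrier of 79.0 kcal/mol in electronic energy at B3LYP-D3/TZVP in the gas phase (above the product as the data set optimised it on its own).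

Next question: what does the saddle point look like? The forecaster expected the ring carbon-carbon bond to be stretched moderately, since it thought that bond weak and the carbonyl carbon should be in the grip of nitrogen. It expected the bond from nitrogen to C5 to be extended to a like degree.

The calculated saddle point has C9-C6 at 1.63 Å and N8-C5 at 2.04 Å and C9-N8 at 1.53 Å at the transition state. On the ring bond: the forecast of 2.05 Å for C9-C6 came out 0.42 Å too long. On the bond from nitrogen to C5: the forecast of 2.00 Å for N8-C5 came out 0.04 Å too short, which counts as a hit.

How far has each bond changed in that one picture? You need a definition here: by bond order is meant the Wiberg bond order in the IAO basis, by charge the IAO charge, at B3LYP-D3(BJ)/def2-SVP on the data set's geometries. The breaking bonds show a C9-C6 bond order of 0.57 at the transition state and an N8-C5 bond order of 0.43. The forming bond shows a C9-N8 bond order of 0.83, and beside it stands a C6-C5 bond order of 1.21. As shares of the whole change: C9-C6 stands at 38% of its change in bond order, N8-C5 stands at 57% of its change in bond order, and C9-N8 stands at 68% of its change in bond order. On the two bonds at the carbonyl carbon: at the transition state, C9-N8 is further along than C9-C6. Where does that place the saddle point between the two sides? On average the three forming and breaking bonds stand at 55% of their change in bond order at the transition state, and the transition state is central.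

In short: a barrier of 47.4 kcal/mol in electronic energy at B3LYP-D3/TZVP in the gas phase (above the reactant as the data set optimised it on its own); a reaction energy of -31.6 kcal/mol in electronic energy at B3LYP-D3/TZVP in the gas phase (between the molecules of the two sides, each as the data set optimised it on its own).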